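A forecaster working from the drawing alone could see the atoms, the formal charge and which bonds change, along with the level and medium to be used. It could see no energy, no length and no bond order from the calculation. The step as drawn is `c1cc[c:4]([C:3](=[O:2])[N-:9][Cl:6])nc1>>c1cc[c:4]([N:9]=[C:3]=[O:2])nc1.[Cl-:6]`. As drawn, from left to right, this step is a Hofmann rearrangement of an N-haloamide anion to an isocyanate and a halide ion.

Start with what the drawing offers. The molecule holds a six-membered ring with one nitrogen in it. C4 is the ring atom next to that nitrogen, and it is bonded to the carbonyl carbon C3. C3 carries O2 and N9, and N9 carries the chlorine, Cl6. The formal negative charge stands on N9 on the left and on the free chloride on the right. Two bonds break and one forms: C4-C3 and N9-Cl6 break, and C4-N9 forms. C3-N9 rises to a double bond, which gives the cumulated isocyanate.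

The forecaster reasoned that chloride would leave N9 while C4 moved across from C3 with its bonding pair. It pictured C4 bridging C3 and N9 at the transition state. The forecaster thought the ring nitrogen would pull density away from the migrating ring, and that this should raise the barrier somewhat. It argued that the surrounding medium would ease the departure of chloride and should lower the barrier. The forecaster judged these two effects against each other and named a barrier from that balance. It expected C4-C3 to be strongly stretched and still unbroken at the transition state. It expected C4-N9 to be still long, with C4 roughly equidistant from C3 and N9. The forecaster concluded that the transition state would be central.

Now to the optimised structures, beginning with the link between ring and carbonyl. That link shows a C4-C3 distance of 1.53 Å at the reactant end of the path, and then a C4-C3 distance of 1.64 Å at the transition state. The forecast of 1.88 Å for C4-C3 was 0.24 Å too long.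

The next bond to ask about is the one that forms. The ring carbon stands with a C4-N9 distance of 1.97 Å. The forecast of 2.00 Å for C4-N9 was 0.03 Å too long, which counts as a hit. Against the guess that it would be roughly equidistant, though, C4 stands nearer to C3 than to N9 at the transition state. The finished isocyanate has a C4-N9 distance of 1.40 Å at the product end of the path.

The chlorine is the remaining partner. Its bond to nitrogen starts with an N9-Cl6 distance of 1.80 Å at the reactant end of the path and stands with an N9-Cl6 distance of 2.40 Å at the transition state.

Now the energy. What follows is electronic energy at ωB97M-V/def2-TZVP on geometries from B3LYP-D3(BJ)/ma-def2-SVP (with p functions on hydrogen) in a conductor-like polarizable continuum model of water wherever nothing else is named, with each barrier counted from the minimum at the reactant end of the path; the geometries were optimised in that medium too. The climb comes out as a barrier of 21.6 kcal/mol in electronic energy above the minimum at the reactant end of the path at ωB97M-V/def2-TZVP//B3LYP-D3(BJ)/ma-def2-SVP (with p functions on hydrogen) in a conductor-like polarizable continuum model of water. The blind forecast of 23.0 kcal/mol for the barrier in electronic energy above the minimum at the reactant end of the path at ωB97M-V/def2-TZVP//B3LYP-D3(BJ)/ma-def2-SVP (with p functions on hydrogen) in a conductor-like polarizable continuum model of water was 1.4 kcal/mol too high, which counts as a hit. The whole step comes with a -41.4 kcal/mol reaction energy in electronic energy between the minima at the two ends of the path at ωB97M-V/def2-TZVP//B3LYP-D3(BJ)/ma-def2-SVP (with p functions on hydrogen) in a conductor-like polarizable continuum model of water. The path runs in one stage.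

Distances are one way of reading the top of the climb, and electrons are another. By bond order is meant the Wiberg bond order in the IAO basis, by charge the IAO charge, at B3LYP-D3(BJ)/ma-def2-SVP (with p functions on hydrogen). The forming and breaking bonds show a bond order of 0.30 for C4-N9 at the transition state, a bond order of 0.64 for C4-C3 and a bond order of 0.33 for N9-Cl6. Set side by side, the bond order of N9-Cl6 at the transition state, 0.33, is smaller than that of C4-C3, 0.64. The carbonyl part of the molecule shows a bond order of 1.67 for C3-N9 at the transition state and a bond order of 1.58 for O2-C3.

The charges can be followed atom by atom. The chlorine goes from a charge of -0.12 e on Cl6 at the reactant end of the path to a charge of -0.70 e on Cl6 at the transition state. The nitrogen it leaves goes from a charge of -0.54 e on N9 at the reactant end of the path to a charge of -0.33 e on N9 at the transition state.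

That leaves the question of how far each bond has come. N9-Cl6 has made 64% of its change in bond order, while C4-N9 has made 28% of its change in bond order. Likewise, C4-C3 has made 31% of its change in bond order. At the transition state, C4-N9 is less advanced than N9-Cl6, and at the transition state, C4-C3 is less advanced than N9-Cl6. Along the path N9-Cl6 changes before C4-N9, and along the path N9-Cl6 changes before C4-C3. On average the three forming and breaking bonds stand at 41% of their change in bond order at the transition state. The blind forecast that the transition state would be central holds: this is a central transition state.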